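Shown the reaction `[NH+:7]1([C@:11](OCC(F)(F)F)(C2=C(CN3[C@@H](C(=O)N)C[C@H](C3)OC(N)=O)S[C@@H]3[C@@H]([C@H](O)C)C(N23)=O)[O-:6])CCCC1.c1ccc[nH:4][c:5]1=[O:1]>>C[C@H]([C@@H]1[C@H]2SC(CN3C[C@@H](C[C@@H]3C(N)=O)OC(=O)N)=C(N2C1=O)[C@@:11]([N:7]1CCCC1)([OH:6])OCC(F)(F)F)O.[n:4]1[c:5]([OH:1])cccc1`, the forecaster pictured the neutral pyridone bridging the two charged centres of the substrate. What happens here is a proton relay via 2-pyridone which converts a zwitterionic tetrahedral adduct into the neutral form. The drawing gives the bare facts. C11 carries O6, with a negative formal charge, and N7, with a positive one. H7 is bonded to N7, and H4 to N4 of the pyridone. As drawn, O6-H4 and H7-O1 form, while N7-H7 and N4-H4 break, and O1-C5 becomes a single bond.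

What would have to be known to estimate the climb? The forecaster reasoned that the separated charges should be poorly stabilised in the gas phase. It judged that the two-ended partner should reach both of these close charges. It reasoned that the two molecules should lie tightly together, with both protons partly drawn towards their acceptors. Such an arrangement should keep the barrier down. The forecaster assumed that zero-point loss in the two moving protons should lower it further on the free energy scale.

And which proton should have moved further at the transition state? The forecaster argued that O6 should remain a strong base despite the trifluoroethoxy group, and that the nitrogen proton of the pyridone should be fairly acidic. H7 would have to go to a weakly basic carbonyl oxygen, which would be unfavourable unless the ring had gained negative charge. The forecaster concluded that H4 should be well advanced towards O6. H7 should stay nearer N7 than H4 stays to O6.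

An energy needs its terms: barriers start from the minimum on the reactant side, in gas-phase free energy (Grimme's treatment of low modes, at 298 K and 1 atm); at the start of the path the molecules lie together as a single complex. The neural network potential OrbMol v2 produced geometries and energies.

What separates the two sides of the step in energy? The computation yields a 0.6 kcal/mol reaction energy between the two end minima, with the products still together as one complex. And how high is the saddle point? The step faces a 5.1 kcal/mol barrier. The blind guess of 3.0 kcal/mol for the barrier ended up 2.1 kcal/mol too low. A single arrangement and conformer of the partners was followed, and a lower one is not ruled out.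

Any claim on how far a bond has changed needs a measure: Wiberg bond orders were computed with GFN2-xTB.

What do the two breaking bonds measure in the reactant? There the computed structure shows N7-H7 at 1.03 Å at the reactant end and N4-H4 at 1.04 Å in the path's first minimum. And at the transition state? N7-H7 in the transition state, 1.14 Å, is shorter than N4-H4, 1.49 Å. The same structure carries an N7-H7 bond order of 0.62 at the transition state and an N4-H4 bond order of 0.23.

Two carbon-oxygen bonds also need checking, one on each partner. Here the saddle point has a C11-O6 bond order of 1.08 and an O1-C5 bond order of 1.35.

Then come the forming bonds, and their reference lies on the other side of the step. What do they measure in the product? The calculation yields O6-H4 at 0.99 Å at the product end and H7-O1 at 0.99 Å at the path's product end.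

And O6-H4 in the transition state? It carries an O6-H4 bond order of 0.62 in the transition state, with an O6-H4 separation of 1.07 Å at the transition state. The forecast of 1.20 Å for O6-H4 lay 0.13 Å too long. The guess that H7 would stay nearer to N7 than H4 is to O6 did not hold.

What remains is the bond that H7 makes to the pyridone oxygen. The same structure has an H7-O1 bond order of 0.26, with H7-O1 of length 1.40 Å at the transition state. The guess of 1.40 Å for H7-O1 proved right to the printed digit. The potential was trained to match ωB97M-V with def2-TZVPD. The energy of the saddle point was lowered by three tenths of a kcal/mol, a correction fitted to DFT on related steps.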